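Before any bond has started to change, at the reactant end of the path, the whole step stands as `N#C[C:6]1=[C:7](C#N)[C@@H:10]2[CH2:9][CH2:1][C@H:2]1[CH:5]=[C:4]2C1CC1>>N#C[c:6]1[c:7](C#N)[cH:10][c:4](C2CC2)[cH:5][cH:2]1.[CH2:9]=[CH2:1]`. As drawn, from left to right, this step is a retro-Diels-Alder loss of an alkene from a bicyclooctadiene to an arene.

The reactant, `N#C[C:7]1=[C:6](C#N)[C@@H:2]2[CH:5]=[C:4](C3CC3)[C@H:10]1[CH2:9][CH2:1]2`, is a bridged bicycle with two bridgehead carbons, C2 and C10, each carrying one hydrogen. Three two-carbon bridges join them. One bridge runs from C2 through C6 and C7 to C10 and holds the C7-C6 double bond; C6 and C7 each carry a cyano group. Another bridge runs from C2 through C5 and C4 to C10 and holds the C5-C4 double bond; C4 carries a cyclopropyl group and C5 carries one hydrogen. The remaining bridge is saturated: C1 is a methylene carbon bonded to C2, C9 is a methylene carbon bonded to C10, and C1-C9 is drawn as a single bond. The atoms C2, C6, C7, C10, C4 and C5 form a six-membered ring, in which C2 and C10 stand opposite each other.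

The two bonds that break, C10-C9 and C2-C1, both start at a bridgehead, and the surroundings of the two bridgeheads differ as drawn. C10 has as neighbours C7, with its cyano group, and C4, with its cyclopropyl group. C2 has as neighbours C6, with its cyano group, and C5, with its hydrogen.

Reading forward from these structures, C10-C9 breaks and C2-C1 breaks, and no bond forms between atoms that were not already joined. C1-C9 rises to a double bond, and the two methylene carbons leave as ethene, `C=C`. The six-membered ring remains as the arene `N#C[c:6]1[cH:2][cH:5][c:4](C2CC2)[cH:10][c:7]1C#N`. C10-C7, C10-C4, C6-C2 and C2-C5, drawn single in the reactant, gain double-bond character, and C7-C6 and C5-C4, drawn double in the reactant, become ring bonds of the arene. In the arene the cyano groups stand on the neighbouring carbons C6 and C7, the cyclopropyl group stands on C4, opposite C6, and C2, C5 and C10 each keep their hydrogen. No bond to hydrogen changes, and the cyano groups and the cyclopropyl group pass through the step as drawn.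

A bond's progress is the share made of its change in Wiberg bond order from end to end of the path; the energies, electronic, in the gas phase, at B3LYP-D3(BJ)/def2-SVP, count from the minimum at the reactant end of the path. The step has a barrier of 30.9 kcal/mol and a reaction energy of -0.9 kcal/mol. The saddle point in numbers: C10-C9 2.10 Å (bond order 0.47) and C2-C1 2.13 Å (bond order 0.45). At the saddle point the two breaking bonds have come 52% of their way on the mean; its class, 43 steps computed alike, has a median of 50%, with eight of ten from 49% to 50%: this step lies over the upper end of that span. These steps split at their median reaction energy, -10.3 kcal/mol: the more downhill half has its saddle points at a median of 49%, the other half at 50%: within a point of each other: in this class the two halves do not part; this step is of the less downhill half. Three classes computed alike, in the order of their median reaction energies, each with that median and with the median of how far the bonds have come at its saddle points: a 1,3-dipolar cycloaddition of a nitrile sulfide to an alkyne, 205 steps: -75.4 kcal/mol, 18%; this step's class, 43 steps: -10.3 kcal/mol, 50%; an electrocyclic ring opening of a cyclobutene, 210 steps: -9.5 kcal/mol, 45%. In this step's class the bonds have come within one point of the class's median in eight of ten or more of the steps: so much to allow for on a next step of the class. With the geometries unchanged, a better level, ωB97M-V/def2-TZVP, gives this step a barrier of 36.9 kcal/mol and a reaction energy of +2.7 kcal/mol. Whether the step is uphill or downhill therefore depends on the level. At ωB97M-V/def2-TZVP the median reaction energy for this step's class would be about -5 kcal/mol in place of -10.3 kcal/mol.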